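One group is exchanged and nothing else: the diene `N#C/[CH:3]=[CH:1]/[CH:5]=[CH2:6]` carries a cyano group on C3, while `C/[CH:3]=[CH:1]/[CH:5]=[CH2:6]` carries a methyl group at that position. The partner in both cases is `O=[N+]([O-])[CH:7]=[CH2:8]`. C3 is itself a reacting atom. It is one end of the new bond C3-C8, and the other new bond, C6-C7, closes at the opposite end of the diene. Both members pass through a ring of six reacting atoms, endo in each case, and end in a cyclohexene, for the cyano member `N#C[C@@H]1C=CC[C@H]([N+](=O)[O-])C1`.

What has to be known? How high is each barrier? What happens to the bond at the substituted carbon, and what to the remote one? How evenly do the two bonds change, and where does each reaction end?

A convention comes before any energy: the level is ωB97M-V/def2-TZVP//B3LYP-D3(BJ)/def2-SVP in the gas phase and the energies are given in electronic energy, unless something else is named; a barrier is counted from the separated molecules. On the barriers, the calculation finds that going from the methyl member to the cyano member raises the barrier in electronic energy above the separated molecules at ωB97M-V/def2-TZVP//B3LYP-D3(BJ)/def2-SVP in the gas phase by 1.6 kcal/mol, from 15.2 kcal/mol to 16.8 kcal/mol.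

The group stands on C3. The bond to ask about now is C3-C8. In the optimised saddle points, C3-C8 at the transition state of the methyl member, 2.15 Å, is shorter than that bond at the transition state of the cyano member, 2.21 Å. Then the remote bond, where C6-C7 at the transition state of the cyano member, 2.27 Å, is shorter than that bond at the transition state of the methyl member, 2.37 Å. How do the two distances compare within one member? For the cyano case, C6-C7 at the transition state of the cyano member, 2.27 Å, is longer than C3-C8, 2.21 Å. For the methyl case, C6-C7 at the transition state of the methyl member, 2.37 Å, is longer than C3-C8, 2.15 Å.

Distances alone leave open how much bonding has been made. For that a definition is needed: bond orders are Wiberg bond orders in the IAO basis, at B3LYP-D3(BJ)/def2-SVP. By this measure, the mean share of their change in bond order that the two forming bonds have made at the transition state of the methyl member, 33%, and that at the transition state of the cyano member, 35%, are about the same. As to position along the path, the transition state is early in both members. How evenly do the changes run? Here the synchronicity at the transition state of the methyl member, 0.81, is smaller than that at the transition state of the cyano member, 0.92.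

Where does each step end? At the product side, the reaction energy in electronic energy between the separate, relaxed molecules of the two sides at ωB97M-V/def2-TZVP//B3LYP-D3(BJ)/def2-SVP in the gas phase for the methyl member, -49.7 kcal/mol, is lower than that for the cyano member, -46.5 kcal/mol.

One check remains for a sceptic, the geometry's own level, at which the barrier in electronic energy above the separated molecules at B3LYP-D3(BJ)/def2-SVP in the gas phase for the methyl member, 8.4 kcal/mol, is lower than that for the cyano member, 10.4 kcal/mol.

Does the C6-C7 distance go along with the barrier here? In this pair the lower barrier in electronic energy above the separated molecules at ωB97M-V/def2-TZVP//B3LYP-D3(BJ)/def2-SVP in the gas phase goes with the longer C6-C7 distance at the transition state.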